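Notes to self on the ring closure of `CC(=O)[C:3]#[N+:9][O-:6]` with `OC[C:2]#[CH:8]`, giving `CC(=O)[c:3]1[n:9][o:6][c:2](CO)[cH:8]1`.

Bonds to be made: C3-C8 forms and O6-C2 forms. No bond is cut outright. C3 is the carbon that carries the acetyl group and is triply bonded to N9 as drawn. N9 bears the formal positive charge, and O6, attached to N9, bears the negative one. On the other partner, C8 is the terminal alkyne carbon with its hydrogen, and C2 is the inner alkyne carbon that carries the hydroxymethyl group. C3, N9 and O6 make a chain of three atoms, C2 and C8 a pair, so joining both ends closes a five-membered ring. The product as drawn has O6 bound to the carbon with the hydroxymethyl group, and the ring carbon with the hydrogen sits next to the acetyl-bearing carbon.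

Questions to carry along. How high is the barrier? Where on the path does the transition state lie? Do the two new bonds change together or one after the other? Is there any stop on the way?

Conventions, once, so I do not mix things up later: by bond order is meant the Wiberg bond order in the IAO basis. Also, the level is B3LYP-D3(BJ)/def2-SVP in the gas phase and the energies are given in electronic energy, unless something else is named; a barrier is counted from the complex of the two partners.

Start at the reactant end and look at the two gaps that have to close, carbon to carbon and oxygen to carbon. In the calculation, 3% into the stretch of the path in which the bonds change, the electronic energy at B3LYP-D3(BJ)/def2-SVP in the gas phase stands at 7.9 kcal/mol above the complex of the two partners; C3-C8 is 2.35 Å long (bond order 0.11), O6-C2 is 3.06 Å long (0.04).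

Next thing to find is the top of the hill. On the computed path, the transition state lies at 16% of the stretch of the path in which the bonds change. The atoms to watch there are the same two pairs: 16% into the stretch of the path in which the bonds change, the electronic energy at B3LYP-D3(BJ)/def2-SVP in the gas phase stands at 10.3 kcal/mol above the complex of the two partners; C3-C8 is 2.08 Å long (bond order 0.29), O6-C2 is 2.94 Å long (0.11). As a verdict on its position, judged by how far the bond changes have come, the transition state is early.

The height of that point is a barrier of 10.3 kcal/mol in electronic energy above the complex of the two partners at B3LYP-D3(BJ)/def2-SVP in the gas phase. A single point on the same geometry yields a barrier of 14.4 kcal/mol in electronic energy above the complex of the two partners at ωB97M-V/def2-TZVP//B3LYP-D3(BJ)/def2-SVP in the gas phase.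

Past the top, what matters is whether the path pauses anywhere, with one gap closed and the other still open. On this the computed profile is plain: the path runs in one stage.

Now the product end, where the ring of the drawn product is the thing to compare with. Look again at both new bonds and at the energy: 97% into the stretch of the path in which the bonds change, the electronic energy at B3LYP-D3(BJ)/def2-SVP in the gas phase stands at 67.1 kcal/mol below the complex of the two partners; C3-C8 is 1.44 Å long (bond order 1.17), O6-C2 is 1.50 Å long (0.99).

That leaves the question of timing. For each new bond, the marker to look up is the place on the path where its change is at the midpoint. For the carbon-carbon bond, C3-C8 reaches half of its change at 29% of the stretch of the path in which the bonds change. For the oxygen-carbon bond, O6-C2 reaches half of its change at 69% of that stretch. On the sequence, along the path O6-C2 lags behind C3-C8.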